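The forecaster thought of a ring the moment it saw `CC(=O)c1ccc([CH2:5][CH2:2][O:9][CH:6]=[O:8])cc1>>CC(=O)c1ccc([CH:5]=[CH2:2])cc1.[O:9]=[CH:6][OH:8]`. The step drawn here, read from left to right, is an ester pyrolysis (syn elimination of an acid from a carboxylic or carbonic ester).

First, notes on the drawing. C5 is the benzylic carbon, para to the acetyl group on the arene, and it carries H5. C2 is the methylene group next to it, bound to O9. O9 is joined to C6, the formyl carbon, and C6 carries the double-bonded O8. On the right-hand side the drawing has `[CH2:2]=[CH:5]c1ccc(C(C)=O)cc1` and `[O:9]=[CH:6][OH:8]`. Reading across: H5-O8 forms, and H5-C5 and C2-O9 break. C5-C2 rises to a double bond, O9-C6 rises to a double bond, and C6-O8 drops to a single bond.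

The forecaster pictured a six-membered cyclic transition state. It reasoned that O8 would pick up H5 from C5 while C2-O9 stretched and broke, and that a double bond would form between C5 and C2. The forecaster argued that the aryl group on C5 should help the forming double bond and so lower the barrier against the unsubstituted case. The forecaster judged that the para acetyl group would have only a small effect. It concluded that the barrier should come in somewhat below the unsubstituted case. The forecaster also guessed a distance for H5-C5 and one for C2-O9, with H5 expected roughly midway between C5 and O8. The forecaster reasoned that both breaking bonds should have come about equally far at the transition state, with the double bond only partly formed. It concluded that the transition state should sit central on the path, neither notably early nor late.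

Now to the calculation. The saddle point on this path has a single imaginary frequency of 1620i cm-1. The path runs in one stage. Next, what that frequency is made of: H5-C5 makes up 51% of the stretching of the three forming and breaking bonds in the imaginary mode, and H5-O8 makes up 49% of the stretching of the three forming and breaking bonds in the imaginary mode. C2-O9 makes up 1% of the stretching of the three forming and breaking bonds in the imaginary mode.

Energies come in here. Energies are given in electronic energy at ωB97M-V/def2-TZVP//B3LYP-D3(BJ)/def2-SVP in the gas phase, unless something else is named, and a barrier is counted from the minimum at the reactant end of the path. The climb comes out as a 48.3 kcal/mol barrier in electronic energy above the minimum at the reactant end of the path at ωB97M-V/def2-TZVP//B3LYP-D3(BJ)/def2-SVP in the gas phase. The blind forecast of 40.0 kcal/mol for the barrier in electronic energy above the minimum at the reactant end of the path at ωB97M-V/def2-TZVP//B3LYP-D3(BJ)/def2-SVP in the gas phase was 8.3 kcal/mol too low. The step as a whole carries a reaction energy of 8.9 kcal/mol in electronic energy between the minima at the two ends of the path at ωB97M-V/def2-TZVP//B3LYP-D3(BJ)/def2-SVP in the gas phase.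

On to the geometry, bond by bond. For H5-C5 the path holds H5-C5 at 1.10 Å at the reactant end of the path and H5-C5 at 1.38 Å at the transition state. The forecast of 1.32 Å for H5-C5 was 0.06 Å too short, which counts as a hit. For the carbon-oxygen bond the calculation has C2-O9 at 1.44 Å at the reactant end of the path and C2-O9 at 1.90 Å at the transition state. The forecast of 2.00 Å for C2-O9 was 0.10 Å too long, which counts as a hit. The hydrogen's new partner shows H5-O8 at 1.25 Å and H5-O8 at 0.98 Å at the product end of the path. The four atoms H5, C5, C2 and O9 show an angle H5-C5-C2-O9 of -18° at the transition state.

Lengths alone are only part of it, so bond orders and charges next. The bond orders are of Wiberg's kind, in the IAO basis and the charges are IAO charges, at B3LYP-D3(BJ)/def2-SVP. The hydrogen in transit appears as H5 with a charge of 0.15 e at the reactant end of the path and H5 with a charge of 0.29 e at the transition state. The ester oxygen on the breaking side appears as O9 with a charge of -0.34 e at the reactant end of the path and O9 with a charge of -0.41 e at the transition state. At the saddle point the hydrogen sits between an H5-O8 bond order of 0.41 and an H5-C5 bond order of 0.40. Across the ring, the bond order of H5-C5 at the transition state, 0.40, and that of C2-O9, 0.45, are about the same. The remaining ring bonds come with a C5-C2 bond order of 1.31 at the transition state, an O9-C6 bond order of 1.48 and a C6-O8 bond order of 1.45.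

Last question: how far has each bond come? Here H5-C5 stands at 58% of its change in bond order, and C2-O9 stands at 51% of its change in bond order. H5-O8 stands at 52% of its change in bond order, and on average the three forming and breaking bonds stand at 54% of their change in bond order. The blind forecast that the transition state would be central holds: the transition state is central.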